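The bonds to be made and broken are named by the atom labels of the reaction as drawn, `C[C:1](=[CH2:2])[CH:4]=[O:7].C1C[CH:6]=[CH:3]1>>C[C:1]1=[CH:4][O:7][C@H:6]2CC[C@H:3]2[CH2:2]1`. The step drawn here, read from left to right, is a hetero-Diels-Alder reaction of a heterodiene with an alkene. The heterodiene `C[C:1](=[CH2:2])[CH:4]=[O:7]` is methacrolein: its reacting atoms run in a chain C2, C1, C4, O7, with the carbon-carbon double bond C2-C1 and the carbon-oxygen double bond C4-O7 joined by the single bond C1-C4. C2 is a methylene end, C1 carries the methyl group, C4 carries one hydrogen, and O7 is the carbonyl oxygen. The alkene `C1C[CH:6]=[CH:3]1` is cyclobutene: its double bond C3-C6 lies in a four-membered ring completed by two methylene groups, and C3 and C6 each carry one hydrogen. Two new bonds form. C2-C3 joins the methylene end of the heterodiene to one alkene carbon, and O7-C6 joins the oxygen to the other. No bond breaks outright in the drawn structures. C2-C1 drops to a single bond, C4-O7 drops to a single bond, and C3-C6 drops to a single bond, while C1-C4 rises to a double bond. The transition state is endo, and at this saddle point the reacting atoms form a ring of six atoms. The product `C[C:1]1=[CH:4][O:7][C@H:6]2CC[C@H:3]2[CH2:2]1` holds a new six-membered ring containing one oxygen, fused to the four-membered ring of the alkene along C3-C6. In it C1 still bears the methyl group, O7 is an enol ether oxygen, and C3 and C6 are the ring-fusion carbons, each with one hydrogen. Both barriers are electronic energies in the gas phase, counted from the separated molecules, on geometries from B3LYP-D3(BJ)/def2-SVP. This step's barrier reads 24.7 kcal/mol at B3LYP/def2-SVP and 16.9 kcal/mol at B3LYP-D3(BJ)/def2-SVP, a move by -7.8 kcal/mol. Its class, 153 steps computed alike, has a median of -7.4 kcal/mol for that change, with eight of ten from -8.5 kcal/mol to -6.5 kcal/mol: this step lies inside that span. For a next step of this class computed alike: add the class's median to the barrier at B3LYP/def2-SVP and allow for 1.1 kcal/mol: in eight of ten or more of these steps the sum lay that near the barrier at B3LYP-D3(BJ)/def2-SVP. This step's own sum, 17.3 kcal/mol, misses its barrier at B3LYP-D3(BJ)/def2-SVP by 0.4 kcal/mol: within the allowance; taken as it is, the barrier at B3LYP/def2-SVP misses that at B3LYP-D3(BJ)/def2-SVP by 7.8 kcal/mol; this step is itself among the 153 steps counted.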